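`N#C[C:1]([CH:9]=[CH2:2])=[CH2:3].C=CC(=O)[CH:6]=[CH2:8]>>C=CC(=O)[C@@H:6]1[CH2:2][CH:9]=[C:1](C#N)[CH2:3][CH2:8]1`

`Cl[C:1]([CH:9]=[CH2:2])=[CH2:3].C=CC(=O)[CH:6]=[CH2:8]>>C=CC(=O)[C@H:6]1[CH2:2][CH:9]=[C:1](Cl)[CH2:3][CH2:8]1`

As drawn, from left to right, either reaction is a Diels-Alder reaction.

Both the cyano member and the chloro member use the same molecule as dienophile: divinyl ketone, a carbonyl group that carries two vinyl groups. The vinyl group with atoms C6 and C8 reacts, and the other stays on the carbonyl carbon as drawn. The partner in each member is a diene with the carbon chain C2, C9, C1, C3 and double bonds at C2-C9 and C1-C3. In both reactions two new single bonds form, C2-C6 and C3-C8, and no bond breaks. C2-C9, C1-C3 and C6-C8 each drop to a single bond, and C9-C1 rises to a double bond. The one group that is changed sits on C1: a cyano group in the cyano member, a chlorine atom in the chloro member. C1 is an inner carbon of the diene; it forms no new bond itself and stands next to C3, which does. Each product is a cyclohexene whose six-membered ring runs C6, C2, C9, C1, C3, C8, with its double bond at C9-C1. The varied group stays on C1, and C6 bears the carbonyl group with its vinyl group.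

Each structure is optimised at B3LYP-D3(BJ)/def2-SVP, and the harmonic frequencies are computed on it at the same level; no lower barrier is named where the two lie within 1.0 kcal/mol; for either member a barrier is the height above the separated molecules; all barriers here come from one level, B3LYP-D3(BJ)/def2-SVP, in the gas phase; 298.15 K and 1 atm, ideal gas, are the conditions of the free energies; at the saddle point the two molecules move as one: of two molecules' translation and rotation only one molecule's is left, and the free energy counts that loss where the electronic energy does not.

The barriers in electronic energy are 6.8 kcal/mol for the cyano member and 7.9 kcal/mol for the chloro member: the cyano member has the lower barrier, by 1.1 kcal/mol.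

In free energy, the cyano member has a barrier of 21.2 kcal/mol and the chloro member one of 22.1 kcal/mol; at 0.9 kcal/mol apart the two are too close to call.

The cyano member's barrier moves by +14.4 kcal/mol from electronic energy to free energy, the chloro member's by +14.2 kcal/mol; the gap between the two, counted as the chloro member's barrier less the cyano member's, changes from +1.1 kcal/mol to +0.9 kcal/mol, by 0.2 kcal/mol.

Taking the counted pairs of the class together, 3,505 pairs of 3,749 reactions, a gap moves by 0.3 kcal/mol in the median where a barrier moves by 15.0 kcal/mol (sizes alone), and by 0.7 kcal/mol or less in eight pairs of ten; where the gap is called in electronic energy, in 2,051 pairs, the order holds in free energy in 1,832, turns in 1 and is too close to call in 218; the count takes in this pair too.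

With a further pair of the class in view, take the gap in electronic energy as the estimate of the gap in free energy, usually to within 0.7 kcal/mol; a single barrier is another matter: its median move, 15.0 kcal/mol, is at least twice the gap's, 0.3 kcal/mol; what is counted is what the change of the kind of energy does to a pair's gap, not the error of the harmonic treatment.

With 0.2 kcal/mol, the move of this pair's gap lies within the allowance of 0.7 kcal/mol; the order of the two is called in electronic energy and too close to call in free energy.

How often such an estimate holds was counted on some computed cases of the class; for further cases it may hold less often.

Outside that comparison, on the same geometries, the more reliable ωB97M-V/def2-TZVP gives electronic barriers of 14.2 kcal/mol for the cyano member and 14.7 kcal/mol for the chloro member.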